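`C[C:1]1=[C:2](c2ccc(C(F)(F)F)cc2)[CH2:3][O:8][S@@:6](=O)[CH2:9]1`

The bonds that have to break are C9-S6 and C3-O8, in the reaction `C[C:1]1=[C:2](c2ccc(C(F)(F)F)cc2)[CH2:3][O:8][S@@:6](=O)[CH2:9]1>>C[C:1]([C:2](c1ccc(C(F)(F)F)cc1)=[CH2:3])=[CH2:9].O=[S:6]=[O:8]`. As drawn, from left to right, this step is a retro-hetero-Diels-Alder loss of sulfur dioxide from a sultine to a diene.

The sultine on the left, `C[C:1]1=[C:2](c2ccc(C(F)(F)F)cc2)[CH2:3][O:8][S@@:6](=O)[CH2:9]1`, is a six-membered ring that contains one carbon-carbon double bond, one sulfur atom and one ring oxygen. Its ring atoms, in order, are C1, C2, C3, O8, S6 and C9. C1 carries a methyl group. C2 carries a phenyl ring with a trifluoromethyl group para to the point of attachment. C3 and C9 are methylene carbons. S6 bears a second oxygen outside the ring, joined by a double bond, and is drawn with a defined configuration.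

On the right stand two separate molecules. One is the diene `[CH2:9]=[C:1](C)[C:2](=[CH2:3])c1ccc(C(F)(F)F)cc1`, an open chain of four carbons, C9, C1, C2 and C3, with methylene ends at C9 and C3. The other is sulfur dioxide, `O=[S:6]=[O:8]`, which contains S6, O8 and the second oxygen. The product side has no bond between atoms that are apart in the sultine. C9-C1 rises to a double bond. C2-C3 rises to a double bond. C1-C2 drops to a single bond. O8-S6 rises to a double bond.

The geometries come from B3LYP-D3(BJ)/def2-SVP and stay the same at both levels; the comparison is of electronic energies in the gas phase; a reaction energy is the difference between the separate, relaxed molecules of the two sides. This step's reaction energy is 10.1 kcal/mol at B3LYP/def2-SVP and 16.6 kcal/mol at B3LYP-D3(BJ)/def2-SVP, a shift of +6.5 kcal/mol. Over 326 counted steps of this class, the median shift is +7.7 kcal/mol and eight of ten fall between +6.0 kcal/mol and +8.9 kcal/mol; this step is among those counted and lies inside that span. As to a further step of the class, add 7.7 kcal/mol to its reaction energy at B3LYP/def2-SVP to estimate the one at B3LYP-D3(BJ)/def2-SVP, allowing 1.7 kcal/mol, that span's farthest reach from its median; such a margin covers the move from one level to the other and says nothing of the error left at the second. On this step: 10.1 kcal/mol plus 7.7 kcal/mol gives 17.8 kcal/mol; the calculation at B3LYP-D3(BJ)/def2-SVP has 16.6 kcal/mol; the difference, 1.2 kcal/mol, is inside the margin. The def2-SVP basis is too small for the bonds of oxidised sulfur. This step's reaction energy is better taken from ωB97M-V/def2-TZVP, which on the same geometries gives +10.2 kcal/mol.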